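`c1cc([C:6](c2ccncc2)=[O+:7][O-:1])ccn1.[NH3:9]`

Notes to self, reading the drawing. C6, the carbon at the reacting end, carries two pyridine rings, each attached through the ring carbon opposite its ring nitrogen. O7 carries a formal plus charge, and the terminal O1 carries a formal minus charge. The step as drawn: `c1cc([C:6](c2ccncc2)=[O+:7][O-:1])ccn1.[NH3:9]>>c1cc([C:6](c2ccncc2)([O:7][OH:1])[NH2:9])ccn1`. As drawn, from left to right, this step is an addition of an N-H bond across a carbonyl oxide.

On the left stand two molecules. One is the carbonyl oxide, neutral overall, with a drawn double bond between C6 and O7. The other is ammonia, its nitrogen labelled N9 and one of its hydrogens named H9. On the right stands one molecule holding the atoms of both partners.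

Two bonds form. C6-N9 is new and joins the ammonia nitrogen to the carbon that bears the rings. O1-H9 is new and puts a hydrogen on the terminal oxygen. One bond breaks: N9-H9 is lost, and N9 is now an amino group on C6. C6-O7 drops to a single bond. The two new bonds lie at opposite ends of the chain of C6, O7 and O1: nitrogen at the carbon end, hydrogen at the oxygen end. The hydroperoxy group on C6 in the product consists of O7, O1 and H9. The formal charges of the left side are gone on the right, where O7 and O1 are both neutral. C6 has four single bonds in the product, and the new substituents on it are the amino group and the hydroperoxy group.

Both reaction energies are differences between the separate, relaxed molecules of the two sides, product side less reactant side; geometries, harmonic frequencies and energies are all computed at B3LYP-D3(BJ)/def2-SVP in the gas phase; the class is one in which two molecules become one; for the free energies every species is an ideal gas at 1 atm and 298.15 K; the entropy term is minus the temperature times the change of entropy, product side less reactant side, a plus sign for entropy lost. This step's reaction energy: -43.7 kcal/mol in electronic energy, -29.7 kcal/mol in free energy; the correction is +14.0 kcal/mol. +11.4 kcal/mol is the entropy term by itself: two freely moving molecules have become one, which trades translation and rotation for vibration; zero-point energy and thermal enthalpy make up the other +2.6 kcal/mol of the correction. Over 30,148 computed steps of every class in which two molecules become one (up to 28 non-hydrogen atoms), +18.1 kcal/mol is the median correction, and from +16.0 kcal/mol to +19.8 kcal/mol lie four in five; a step of an unknown class can go by the rule by the count of molecules: add 18.1 kcal/mol to its electronic reaction energy, with a margin of 2.1 kcal/mol. That count is mostly of cycloadditions, though, and a whole class of any kind can lie outside its margin, often at about 15 kcal/mol. For the 41 steps counted in this class alone the correction has a median of +15.8 kcal/mol and spans +13.9 kcal/mol to +17.2 kcal/mol in four cases of five; this step's own correction lies inside that range. The reaction energy in free energy of a further step of this class is estimated as its electronic reaction energy plus 15.8 kcal/mol, the margin being 1.9 kcal/mol (how far that range reaches from its median: at least four in five of the counted steps stay within that margin); the margins told here describe the correction's spread, not the reaction energy's accuracy. For this step the count of molecules alone leads to -25.6 kcal/mol, the calculation to -29.7 kcal/mol: a gap of 4.1 kcal/mol, outside the count's margin of 2.1 kcal/mol. Worked with the class's median, -43.7 kcal/mol plus 15.8 kcal/mol comes to -27.9 kcal/mol, which lies 1.8 kcal/mol from the computed -29.7 kcal/mol, inside the class's margin of 1.9 kcal/mol; on this step the class's rule is the closer of the two.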